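Two chlorine atoms mark the reacting atoms of `Cl[C:10]([CH:7]=[C:6]=[O:4])=[O:3].Cl[C:2]#[CH:1]>>Cl[c:10]1[cH:7][c:6](=[O:4])[cH:1][c:2](Cl)[o:3]1`: one sits on C2 of the alkyne, the other on C10, the carbon that carries O3. C1, the other alkyne carbon, bears a hydrogen atom. In `Cl[C:10]([CH:7]=[C:6]=[O:4])=[O:3]`, C10 is the carbonyl carbon of an acid chloride group, with O3 as its oxygen, and it is bonded to C7. C7 bears one hydrogen atom and links C10 to C6. C6 is the central carbon of the ketene group, double-bonded to C7 and to O4, and it carries no substituent of its own. The other reactant, `Cl[C:2]#[CH:1]`, is a chloroalkyne with a terminal hydrogen atom. The product, `Cl[c:10]1[cH:7][c:6](=[O:4])[cH:1][c:2](Cl)[o:3]1`, is a six-membered ring of C10, C7, C6, C1, C2 and O3. All three species are uncharged as drawn. The step drawn here, read from left to right, is a [4+2] cycloaddition of an alpha-oxoketene with an alkyne to a 4H-pyran-4-one.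

The chain O3, C10, C7, C6 supplies four ring atoms, and its two ends, O3 and C6, take up the alkyne carbons C2 and C1. Two bonds form and none breaks. O3-C2 is a new bond: the carbonyl oxygen of the acid chloride group joins the chlorine-bearing alkyne carbon. C6-C1 is the other new bond: the central ketene carbon joins the hydrogen-bearing alkyne carbon. The other changes lie in bonds already present. O3-C10 drops to a single bond, and C7-C6 drops to a single bond. C2-C1 drops from a triple to a double bond, and C10-C7 rises to a double bond. O4 stays on C6 as a carbonyl oxygen outside the ring, at the position across from O3. Chlorine stays on C10 and on C2, so O3 in the product stands between two chlorine-bearing carbons. C7 and C1, each with its hydrogen atom, stand on either side of the carbonyl carbon C6.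

At B3LYP-D3(BJ)/def2-SVP in the gas phase: electronic energies, counted from the complex of the two partners; a bond's progress is the share made of its change in Wiberg bond order between the path's two ends. This step's barrier is 18.6 kcal/mol and its reaction energy -52.0 kcal/mol. The saddle point in numbers: O3-C2 2.44 Å (bond order 0.08) and C6-C1 1.85 Å (bond order 0.49). There the two forming bonds have come 27% of their way on the mean; in its class, 244 steps computed alike, the median is 24% and eight of ten lie between 15% and 27%: this step lies at the upper edge of that span, within a point of its end. These steps split at their median reaction energy, -58.4 kcal/mol: the more downhill half has its saddle points at a median of 23%, the other half at 25%: in this class the bonds have come less far at the saddle points of the more downhill steps; this step is of the less downhill half. Three classes computed alike, in the order of their median reaction energies, each with that median and with the median of how far the bonds have come at its saddle points: this step's own class, 244 steps: -58.4 kcal/mol, 24%; 53 steps of the kind a 1,3-dipolar cycloaddition of a diazo compound to an imine: -14.6 kcal/mol, 37%; 160 steps of the kind a loss of dihydrogen from a five-membered ring (a 1,4-elimination across the ring): +9.0 kcal/mol, 46%. In 0 of every 100 steps of this step's class the bond that stands in O3-C2's place is further along at the saddle point than the one in C6-C1's, in 67 the other way round; in 33 the two are level or no call can be made; in this step C6-C1 is the further along. A next step of this step's class has 9 points to allow for around the class's median: eight of ten or more of its steps keep within that; less far the more downhill that next step is. This step's barrier is better taken from ωB97M-V/def2-TZVP, which on the same geometries gives 26.0 kcal/mol.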